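At the reactant end of the path, every atom still holds the bonds of the left-hand side of this drawing: `COC(OC)[S@:4](C)=O.C[C:2](=[O:1])[O:6][OH:8]>>COC(OC)[S@:4](C)(=O)=[O:8].C[C:2]([OH:1])=[O:6]`.

As drawn, from left to right, this step is an oxidation of a sulfoxide to a sulfone by a peracid.

What does the sulfur partner bring? The molecule `COC(OC)[S@:4](C)=O` is the sulfoxide, with its sulfur labelled S4. Three groups stand on S4: a doubly bonded oxygen, a methyl group and a dimethoxymethyl group. That last group is a single carbon joined directly to S4, and it carries one hydrogen and two methoxy groups. The two methoxy oxygens therefore sit one carbon away from the reacting sulfur.

What does the other partner bring? The molecule `C[C:2](=[O:1])[O:6][OH:8]` is the peracid, peracetic acid. Its carbon C2 carries a methyl group, the doubly bonded oxygen O1 and the singly bonded oxygen O6. O6 is joined to a second oxygen, O8, and O8 carries the hydrogen H8. The chain of atoms from C2 through O6 and O8 ends at H8.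

Which bonds must change to get from the left side to the right? S4-O8 forms, a new bond between the sulfur and the outer peroxide oxygen. H8-O1 forms as well, placing the hydrogen on the former carbonyl oxygen. O8-H8 breaks, and O8-O6 breaks. Two bonds therefore form and two break, all in the same step.

What happens around C2? The carbon keeps its methyl group and both of its oxygens, but their roles are exchanged. O6-C2 rises to a double bond, and C2-O1 drops to a single bond.

What stands at the right-hand end? The molecule `COC(OC)[S:4](C)(=O)=[O:8]` is the sulfone. S4 now has four neighbours: its original oxygen, O8, the methyl group and the dimethoxymethyl group, the last two as they were on the left. The molecule `C[C:2](=[O:6])[OH:1]` is acetic acid, with O6 as its carbonyl oxygen and O1 carrying the former H8.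

Energies are electronic, at B3LYP-D3(BJ)/def2-SVP in the gas phase, counted from the complex of the two partners; how far a bond has come means the share made of its change in Wiberg bond order between the path's two ends. 11.1 kcal/mol up to the saddle point, -63.5 kcal/mol from end to end of the path. The saddle point has S4-O8 at 2.15 Å (bond order 0.33), H8-O1 at 1.69 Å (bond order 0.13), O8-H8 at 1.00 Å (bond order 0.73) and O8-O6 at 1.80 Å (bond order 0.52).

At the saddle point the four forming and breaking bonds have come 23% of their way on the mean; its class, 47 steps computed alike, has a median of 24%, with eight of ten from 21% to 26%: this step lies inside that span. Cut in two at their median reaction energy, -64.1 kcal/mol, these steps part so: the more downhill half has its saddle points at a median of 23%, the other half at 25%: 2 points apart, the more downhill half the less far along, but step by step the tie is weak (a correlation of +0.46 between reaction energy and progress; under +0.50): in this class the two halves do not part clearly; this step is of the less downhill half. Its class beside two others computed alike, in the order of their median reaction energies; each gives that median and the median of how far the bonds have come at the saddle points: this step's own class, 47 steps: -64.1 kcal/mol, 24%; 97 steps of the kind a [2,3]-sigmatropic rearrangement of an allylic sulfoxide or selenoxide (the Mislow-Evans type): -10.3 kcal/mol, 45%; 113 steps of the kind a loss of dihydrogen from a cyclohexa-1,4-diene to an arene: -2.4 kcal/mol, 48%. Within 3 points of the median of this step's class: there lie eight of ten or more of its steps, and so much a next step of the class has to allow for. The def2-SVP basis is too small for the bonds of oxidised sulfur. With the geometries unchanged, a better level, ωB97M-V/def2-TZVP, gives this step a reaction energy of -76.0 kcal/mol. At ωB97M-V/def2-TZVP the median reaction energy for this step's class would be about -78 kcal/mol in place of -64.1 kcal/mol. At ωB97M-V/def2-TZVP the median reaction energy for the [2,3]-sigmatropic rearrangement of an allylic sulfoxide or selenoxide would be about -1 kcal/mol in place of -10.3 kcal/mol. By experiment, the equilibrium between an allylic sulfoxide and its sulfenate usually lies on the side of the sulfoxide.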